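On seeing `C[C:2](=O)[N:1](C)/[CH:6]=[N:9]/c1cccc(Cl)c1>>C[C:2](=O)[N:9](c1cccc(Cl)c1)/[CH:6]=[N:1]/C`, what did the forecaster think of first? As drawn, from left to right, this step is a 1,3-shift of an acyl group between the two nitrogens of an amidine. The forecaster pictured C2 bridging both nitrogens at the transition state, with partial bonds to N1 and N9 at once. It reasoned that the bridging carbon would give up the amide conjugation of the reactant. The forecaster reasoned that this loss would be what the barrier pays for.

The drawing itself shows what differs between the two ends. C2 is the acetyl carbon, N1 carries the methyl group, and N9 carries the chlorophenyl ring. The forecaster reasoned that the methyl-bearing N1 would be the better donor and would be a poor leaving group. It thought that the chlorophenyl ring on N9 would compete with the carbonyl for the nitrogen lone pair in the product. The forecaster concluded that the product should be slightly less stable than the reactant. Both bonds to C2 should then be partial at the transition state, with C2-N9 somewhat longer than C2-N1. The transition state itself should be central.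

What has to be known before any of this can be tested? The first need is a saddle point that really connects the two sides. The transition state has a single imaginary frequency of 315i cm-1. C2-N1 makes up 61% of the stretching of the two forming and breaking bonds in the imaginary mode, and C2-N9 makes up 39% of the stretching of the two forming and breaking bonds in the imaginary mode.

How far does the bond to the departing nitrogen stretch? The reactant has C2-N1 measuring 1.41 Å at the reactant end of the path. The transition state has C2-N1 measuring 1.80 Å at the transition state: the forecast of 1.88 Å for C2-N1 was 0.08 Å too long, which counts as a hit.

And the bond to the arriving nitrogen? The product has C2-N9 measuring 1.42 Å at the product end of the path. The optimised transition state has C2-N9 measuring 1.77 Å at the transition state, and the forecast of 1.96 Å for C2-N9 was 0.19 Å too long.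

Lengths alone leave open how much bonding is present, and that needs a second measure. Charges are IAO charges and bond orders are Wiberg bond orders in the IAO basis, at B3LYP-D3(BJ)/def2-SVP. The calculation finds C2-N1 with a bond order of 0.51 at the transition state and C2-N9 with a bond order of 0.54. Around C6, the transition state carries N1-C6 with a bond order of 1.53 and C6-N9 with a bond order of 1.37. C2-N1 has made 54% of its change in bond order, and C2-N9 has made 50% of its change in bond order. On average the two forming and breaking bonds stand at 52% of their change in bond order. Where, then, does the transition state stand on the path? The blind forecast that the transition state would be central holds: the transition state is central.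

What happens to the charge on the two nitrogens? The reactant carries a charge of -0.15 e on N1 at the reactant end of the path and a charge of -0.32 e on N9. The transition state carries a charge of -0.23 e on N1 at the transition state and a charge of -0.23 e on N9.

That leaves the height of the climb, and a sceptic asks what the figure depends on. The level is ωB97M-V/def2-TZVP//B3LYP-D3(BJ)/def2-SVP in the gas phase and the energies are given in electronic energy, unless something else is named; a barrier is counted from the reactant at its lowest located minimum. Does the surrounding medium move it? Going from the gas phase to a conductor-like polarizable continuum model of acetonitrile at B3LYP-D3(BJ)/def2-SVP, in electronic energy, moves the barrier, counted from the reactant at its lowest located minimum, by 0.8 kcal/mol, which counts as about the same. Going from the gas phase to a conductor-like polarizable continuum model of toluene at B3LYP-D3(BJ)/def2-SVP, in electronic energy, moves the barrier, counted from the reactant at its lowest located minimum, by 0.4 kcal/mol, which counts as about the same. And the choice of method? In the calculation, on the geometries optimised at B3LYP-D3(BJ)/def2-SVP, the saddle point's and those of the minima on both sides, the barrier in electronic energy above the reactant at its lowest located minimum in the gas phase comes to 39.0 kcal/mol at B3LYP-D3(BJ)/def2-SVP, 39.2 kcal/mol at B3LYP-D3(BJ)/def2-TZVP, 41.9 kcal/mol at M06-2X/6-311+G(d,p), 40.0 kcal/mol at ωB97X-D/def2-SVP and 40.8 kcal/mol at ωB97M-V/def2-TZVP. The blind forecast of 28.0 kcal/mol for the barrier in electronic energy above the reactant at its lowest located minimum at ωB97M-V/def2-TZVP//B3LYP-D3(BJ)/def2-SVP in the gas phase was 12.8 kcal/mol too low.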